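Start with what is drawn in `C[N:3](O)[C:5](=O)[C:1](C)(C)[C:6]#N`. C5 is a carbonyl carbon. On one side it is bonded to N3, a nitrogen that also carries a methyl group and a hydroxyl group. On the other side it is bonded to C1, a carbon with four carbon neighbours: two methyl groups, C5 and the cyano carbon C6. The products are `C[C:1](C)=[C:5]=O` and `C[N:3](O)[C:6]#N`. In the second of them the cyano group sits on N3, so it has changed hands.

Reading the two sides against each other gives the list of changes. N3-C6 forms. C1-C6 breaks, and N3-C5 breaks as well. C1-C5 rises to a double bond, which leaves the dimethyl carbon and the carbonyl group as a ketene. All of this is drawn as one step, and at the saddle point the reacting atoms N3, C5, C1 and C6 form a ring of four atoms.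

The saddle point and the minima on both sides of it were optimised at B3LYP-D3(BJ)/def2-SVP, and the other levels are single points on those structures. How high is the barrier for passing a cyano group across such a ring? How does the energy of the two fragments compare with that of the starting amide? And by how much does the barrier differ between the levels?

A word on conventions comes before any energy: barriers are counted from the minimum at the reactant end of the path; unless something else is named they are given in electronic energy, in the gas phase, at B3LYP-D3(BJ)/def2-SVP.

For the barrier, keeping the structures of the saddle point and of the minima on both sides as B3LYP-D3(BJ)/def2-SVP gave them, the barrier in electronic energy above the minimum at the reactant end of the path in the gas phase is 81.0 kcal/mol at B3LYP-D3(BJ)/def2-SVP, 81.6 kcal/mol at B3LYP/def2-SVP and 84.0 kcal/mol at ωB97M-V/def2-TZVP.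

Now the reaction energies, in the same order of levels. At the geometry's own level the calculation finds a reaction energy of 36.8 kcal/mol in electronic energy between the minima at the two ends of the path at B3LYP-D3(BJ)/def2-SVP in the gas phase. The second level in the row has a reaction energy of 34.5 kcal/mol in electronic energy between the minima at the two ends of the path at B3LYP/def2-SVP//B3LYP-D3(BJ)/def2-SVP in the gas phase. The third level returns a reaction energy of 38.3 kcal/mol in electronic energy between the minima at the two ends of the path at ωB97M-V/def2-TZVP//B3LYP-D3(BJ)/def2-SVP in the gas phase.

That leaves the shifts of the barrier against the geometry's own level. In electronic energy in the gas phase, the change from B3LYP-D3(BJ)/def2-SVP to B3LYP/def2-SVP//B3LYP-D3(BJ)/def2-SVP moves the barrier, counted from the minimum at the reactant end of the path, by 0.6 kcal/mol, which counts as about the same. In electronic energy in the gas phase, the change from B3LYP-D3(BJ)/def2-SVP to ωB97M-V/def2-TZVP//B3LYP-D3(BJ)/def2-SVP raises the barrier, counted from the minimum at the reactant end of the path, by 3.1 kcal/mol.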